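Through which bonds can `CSO` add across the triple bond of `C#CC(C)(C)CC(=O)OC`, and what does the calculation say about the two possible orientations?

Both paths start from the same two molecules, `COC(=O)CC(C)(C)[C:8]#[CH:7]` and `C[S:3][OH:2]`, and both break O2-H2 in the same step. On either path the oxygen O2 stays on S3, and the methyl group stays on S3 as well. Each product is drawn with a double bond between S3 and O2, and the carbon-carbon triple bond of the starting molecule is drawn as a double bond. In the labelled structure, C7 is the terminal carbon and bears a hydrogen. C8 bears the quaternary carbon with its two methyl groups and the arm that ends in the ester group. The carbon with the hydrogen is the less substituted of the pair, and the carbon with the quaternary neighbour is the more substituted.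

The fork lies in which carbon takes sulfur and which takes the hydrogen. One path is drawn as `COC(=O)CC(C)(C)[C:8]#[CH:7].C[S:3][OH:2]>>COC(=O)CC(C)(C)/[CH:8]=[CH:7]/[S@@:3](C)=[O:2]`: C7-S3 forms and C8-H2 forms, and the product is `COC(=O)CC(C)(C)/C=C/[S@@](C)=O`, with sulfur on the terminal carbon. The other path is drawn as `COC(=O)CC(C)(C)[C:8]#[CH:7].C[S:3][OH:2]>>COC(=O)CC(C)(C)[C:8](=[CH2:7])[S@@:3](C)=[O:2]`: C8-S3 forms and C7-H2 forms, and the product is `C=C([S@@](C)=O)C(C)(C)CC(=O)OC`, with sulfur on the inner carbon and a methylene end.

Three questions are open. How far has the transfer of H2 come at each transition state? How high is each barrier? Can the two paths be told apart by those barriers?

For the description of the transition states, the charges are IAO charges and the bond orders are of Wiberg's kind, in the IAO basis, at B3LYP-D3(BJ)/def2-SVP. The path that puts sulfur on C7 shows a synchronicity of 0.90 at the transition state of the sulfur at less substituted carbon path. For the hydrogen in transit there, at the transition state of the sulfur at less substituted carbon path, O2-H2 and C8-H2 are about equally far along. The path that puts sulfur on C8 shows a synchronicity of 0.95 at the transition state of the sulfur at more substituted carbon path. The same question about its hydrogen has this answer: C7-H2 and O2-H2 are about equally far along at the transition state of the sulfur at more substituted carbon path.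

Now the energies. Energies are given in electronic energy at ωB97M-V/def2-TZVP//B3LYP-D3(BJ)/def2-SVP in the gas phase and a barrier is counted from the separated molecules, unless something else is named. For the two barriers, the calculation finds that the barrier in electronic energy above the separated molecules at ωB97M-V/def2-TZVP//B3LYP-D3(BJ)/def2-SVP in the gas phase on the sulfur at more substituted carbon path, 12.8 kcal/mol, and that on the sulfur at less substituted carbon path, 13.6 kcal/mol, are about the same. Stated as a gap, the barrier in electronic energy above the separated molecules at ωB97M-V/def2-TZVP//B3LYP-D3(BJ)/def2-SVP in the gas phase of the sulfur at less substituted carbon path and that of the sulfur at more substituted carbon path lie 0.8 kcal/mol apart, which counts as about the same. On the choice between the two, the sulfur at more substituted carbon path and the sulfur at less substituted carbon path lie too close to name a winner.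

What do the two transition states have in common, and where do they part? The two paths are about the same in the mean share of their change in bond order that the three forming and breaking bonds have made, the charge on O2 and the charge on H2, all at the transition state. The charges on the atoms that take the new bonds set the two side by side. The path that puts sulfur on C8 carries -0.36 e on C7 at the transition state of the sulfur at more substituted carbon path, -0.03 e on C8 and 0.61 e on S3. The path that puts sulfur on C7 carries -0.18 e on C8 at the transition state of the sulfur at less substituted carbon path, -0.22 e on C7 and 0.63 e on S3.

And the two products? The reaction energy in electronic energy between the separate, relaxed molecules of the two sides at ωB97M-V/def2-TZVP//B3LYP-D3(BJ)/def2-SVP in the gas phase on the sulfur at less substituted carbon path, -31.2 kcal/mol, is lower than that on the sulfur at more substituted carbon path, -28.8 kcal/mol.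

A second pair of barrier values remains: the barrier in electronic energy above the separated molecules at B3LYP-D3(BJ)/def2-SVP in the gas phase on the sulfur at less substituted carbon path, 6.7 kcal/mol, is higher than that on the sulfur at more substituted carbon path, 5.0 kcal/mol.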